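Bonds to make and break, by atom label: that is the job for `C[C:8]1=[C:6](Br)[O:1][C:5](=[O:4])[C:10]1=[O:2]>>C[C:8]([C:6](Br)=[O:1])=[C:10]=[O:2].[C-:5]#[O+:4]`.

As drawn, from left to right, this step is a loss of carbon monoxide from a furan-2,3-dione to an alpha-oxoketene.

The left side is one molecule, a five-membered ring with one oxygen in it. The right side is two molecules: an open-chain acid bromide that also carries the ketene, and carbon monoxide. O1-C5 breaks, which opens the ring at its oxygen. C5-C10 breaks as well, and that frees C5 with O4 as the carbon monoxide. No pair of separate atoms gets a new bond on the product side: what is new there are multiple bonds between atoms already joined. C10-C8 rises to a double bond, and C8, C10 and O2 make up the ketene. O1-C6 rises to a double bond, and the former ring oxygen O1 is now the carbonyl oxygen of the acid bromide. C8-C6 drops to a single bond. C5-O4 is double in the ring and triple in carbon monoxide. Bromine sits on C6, a methyl group on C8.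

For both reaction energies the reactant side's energy is taken off the product side's: a difference between the separate, relaxed molecules of the two sides; the class is one in which one molecule becomes two; a single level serves throughout, B3LYP-D3(BJ)/def2-SVP in the gas phase, for geometries and harmonic frequencies too; free energies are for ideal gases at 298.15 K, each species at 1 atm. This step's reaction energy: 11.7 kcal/mol in electronic energy, -2.9 kcal/mol in free energy; the correction is -14.6 kcal/mol. The entropy term alone comes to -12.4 kcal/mol: two molecules move and turn freely where one did, and what was vibration is now free motion; beside the entropy term stands -2.2 kcal/mol of zero-point energy and thermal enthalpy. Whatever the class, over 8,144 computed steps in which one molecule becomes two, the largest with 24 non-hydrogen atoms, -15.1 kcal/mol is the median correction, and from -17.1 kcal/mol to -13.3 kcal/mol lie four in five; where no class is known, take 15.1 kcal/mol off the electronic reaction energy and keep a margin of 2.0 kcal/mol. That margin comes from the steps counted, most of which lose a small molecule, and does not hold for every class: many steps that split a molecule take off about 18 kcal/mol. Within the class, over 350 counted steps, the correction has its median at -15.7 kcal/mol; -16.2 kcal/mol to -14.9 kcal/mol holds four of five; the step told here stands over that range. The class's rule gives a further step's reaction energy in free energy as its electronic reaction energy less 15.7 kcal/mol, give or take 0.8 kcal/mol, that range's farthest reach from its median; the two margins come from how far the corrections scatter; the error of the level itself is in neither. For this step the count of molecules alone leads to -3.4 kcal/mol, the calculation to -2.9 kcal/mol: a gap of 0.5 kcal/mol, inside the count's margin of 2.0 kcal/mol. Worked with the class's median, 11.7 kcal/mol less 15.7 kcal/mol comes to -4.0 kcal/mol, 1.1 kcal/mol from the computed -2.9 kcal/mol, outside the class's margin of 0.8 kcal/mol; the nearer estimate is the coarser one.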